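Start with the structures in `CS[C:9](=[S:8])[O:1][c:7]1ccc(Oc2ccccc2)cc1>>CS[C:9]([S:8][c:7]1ccc(Oc2ccccc2)cc1)=[O:1]`. On the left, C9 carries a methylsulfanyl group, a double bond to S8 and a single bond to O1, and O1 sits on C7 of a benzene ring. That ring bears a phenoxy group on the carbon opposite C7. On the right, the same ring hangs from S8, and C9 holds O1 by a double bond. Which bonds have to change? C7-S8 forms and C7-O1 breaks, while O1-C9 rises to a double bond and C9-S8 drops to a single bond. The step drawn here, read from left to right, is a 1,3 shift of an aryl group from oxygen to sulfur in O-aryl thiono compounds.

What do you want to know about this step? How high is the barrier, where does the product lie against the reactant, and how far do those two numbers differ from one level of theory to another? The saddle point and the minima on both sides were optimised at B3LYP-D3(BJ)/def2-SVP, and each other level here is a single point on those geometries. What follows is electronic energy at B3LYP-D3(BJ)/def2-SVP in the gas phase, with each barrier counted from the reactant at its lowest located minimum, wherever nothing else is named.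

The geometry's own level gives a barrier of 41.4 kcal/mol at B3LYP-D3(BJ)/def2-SVP in the gas phase, in electronic energy, above the reactant at its lowest located minimum. For the product, the calculation puts the step at a reaction energy of -13.8 kcal/mol at B3LYP-D3(BJ)/def2-SVP in the gas phase, in electronic energy, between the reactant and the product, each at its lowest located minimum.

Which barrier comes with the second level, with the same basis set and another functional? You get a barrier of 42.4 kcal/mol at PBE0-D3(BJ)/def2-SVP//B3LYP-D3(BJ)/def2-SVP in the gas phase, in electronic energy, above the reactant at its lowest located minimum. The product stands at a reaction energy of -14.0 kcal/mol at PBE0-D3(BJ)/def2-SVP//B3LYP-D3(BJ)/def2-SVP in the gas phase, in electronic energy, between the reactant and the product, each at its lowest located minimum.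

Now take a level with another functional and another basis set as well. On the same geometries, the calculation arrives at a barrier of 43.0 kcal/mol at ωB97X-D/6-311+G(d,p)//B3LYP-D3(BJ)/def2-SVP in the gas phase, in electronic energy, above the reactant at its lowest located minimum. For the product you read a reaction energy of -15.7 kcal/mol at ωB97X-D/6-311+G(d,p)//B3LYP-D3(BJ)/def2-SVP in the gas phase, in electronic energy, between the reactant and the product, each at its lowest located minimum. How large is the shift against the geometry's own level? In electronic energy in the gas phase, the change from B3LYP-D3(BJ)/def2-SVP to ωB97X-D/6-311+G(d,p)//B3LYP-D3(BJ)/def2-SVP raises the barrier, counted from the reactant at its lowest located minimum, by 1.6 kcal/mol.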